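`c1cncc([C:8]([C:9]2=[C:7]([CH3:3])CCC2)=[O:5])c1`

Question: what does the group on C8 do to the barrier when H3 moves from C3 to O5 in these two ketones?

In the 3-pyridyl member, `c1cncc([C:8]([C:9]2=[C:7]([CH3:3])CCC2)=[O:5])c1`, the methyl carbon C3 sits on the ring carbon C7, and C7 is double-bonded to C9. C9 carries the carbonyl carbon C8, and C8 carries O5 and the 3-pyridyl group. The cyclopropyl member, `C1C[C:7]([CH3:3])=[C:9]([C:8](C2CC2)=[O:5])C1`, has the same reacting atoms, with a cyclopropyl group on C8. The step as drawn for the first member is `c1cncc([C:8]([C:9]2=[C:7]([CH3:3])CCC2)=[O:5])c1>>c1cncc(/[C:8](=[C:9]2\CCC[C:7]2=[CH2:3])[OH:5])c1`. H3-C3 breaks and H3-O5 forms. C3-C7 rises to a double bond and C7-C9 drops to a single bond. C9-C8 rises to a double bond and C8-O5 drops to a single bond. C8 is bonded to O5, the atom that receives H3, and the varied group stands one atom further off.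

The forecaster reasoned that neither group would touch H3 directly and that any effect would come through electronics and conjugation. The forecaster pictured O5 taking on hydroxyl character at the transition state and the carbon framework becoming a dienol. It reasoned that the 3-pyridyl ring should conjugate with the developing C9-C8 double bond and spread the charge redistribution. It argued that the cyclopropyl group would donate its bent ring bonds into the carbonyl and make the reactant a deeper well. It judged that this group would offer less help to the transition state than an aromatic ring. The forecaster concluded that the 3-pyridyl member would have the lower barrier by a small gap.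

Energies are given in electronic energy at ωB97M-V/def2-TZVP//B3LYP-D3(BJ)/def2-SVP in the gas phase and a barrier is counted from the reactant at its lowest located minimum, unless something else is named. The blind forecast that the 3-pyridyl member would have the lower barrier holds: the barrier in electronic energy above the reactant at its lowest located minimum at ωB97M-V/def2-TZVP//B3LYP-D3(BJ)/def2-SVP in the gas phase for the 3-pyridyl member, 31.1 kcal/mol, is lower than that for the cyclopropyl member, 32.5 kcal/mol. Between the two members, the barrier in electronic energy above the reactant at its lowest located minimum at ωB97M-V/def2-TZVP//B3LYP-D3(BJ)/def2-SVP in the gas phase of the 3-pyridyl member lies 1.4 kcal/mol below that of the cyclopropyl member. On the gap itself, the blind forecast of 1.5 kcal/mol for the gap by which the 3-pyridyl member would lie below the other, both barriers taken in electronic energy above the reactant at its lowest located minimum at ωB97M-V/def2-TZVP//B3LYP-D3(BJ)/def2-SVP in the gas phase, came out 0.1 kcal/mol too large, which counts as a hit.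

Now the transition states. By bond order is meant the Wiberg bond order in the IAO basis, by charge the IAO charge, at B3LYP-D3(BJ)/def2-SVP. O5 stands on C8, and the bonds to ask about are H3-O5 and its partner H3-C3. H3-C3 and H3-O5 are about equally far along at the transition state of the 3-pyridyl member. In the other member, at the transition state of the cyclopropyl member, H3-C3 and H3-O5 are about equally far along. Set side by side, the two members are about the same in the share of its change in bond order that H3-O5 has made, the share of its change in bond order that H3-C3 has made, the charge on H3, the charge on C3 and the charge on O5, all at the transition state. As to the place of this point on the path, the transition state is central in both members.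

The step ends at `[CH2:3]=[C:7]1CCC/[C:9]1=[C:8](/[OH:5])c1cccnc1` for the 3-pyridyl member and at `[CH2:3]=[C:7]1CCC/[C:9]1=[C:8](/[OH:5])C1CC1` for the cyclopropyl member, with the former H3 on O5 and C3 as a methylene end. For these end points, the reaction energy in electronic energy between the reactant and the product, each at its lowest located minimum at ωB97M-V/def2-TZVP//B3LYP-D3(BJ)/def2-SVP in the gas phase for the cyclopropyl member, 14.7 kcal/mol, is higher than that for the 3-pyridyl member, 12.2 kcal/mol. Finally, the barrier in electronic energy above the reactant at its lowest located minimum at B3LYP-D3(BJ)/def2-SVP in the gas phase for the 3-pyridyl member, 27.3 kcal/mol, is lower than that for the cyclopropyl member, 29.6 kcal/mol.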